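Start from the structure as drawn, `C[O:5][C:4](=O)[N:2]=[C:1](N)N`. C1 carries two amino groups and is doubly bonded to N2. N2 is singly bonded to C4, and C4 is a carbonyl carbon that also holds the methoxy oxygen O5. The methyl group on O5 takes no part in the change.

What has to happen to reach `C[O:5][C:1](N)(N)[N:2]=[C:4]=O`? The methoxy group moves from one carbon to the other. The C4-O5 bond breaks and a new bond C1-O5 forms. In the drawings C1-N2 drops to a single bond and C4-N2 rises to a double bond. C1 ends with four single bonds, to two amino groups, to O5 and to N2, while C4 ends as the middle carbon of an isocyanate group.

Which atoms are involved at the saddle point? C1, N2, C4 and O5, and there the reacting atoms form a ring of four atoms. The saddle point and the minima on both sides of it were optimised at B3LYP-D3(BJ)/def2-SVP in the gas phase; every other level enters as a single point on those structures.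

How high is the climb, and how does the answer depend on the level that is asked? A convention comes before any energy: unless something else is named, an energy here is an electronic energy at B3LYP-D3(BJ)/def2-SVP in the gas phase, and a barrier is counted from the minimum at the reactant end of the path.

What does leaving out the dispersion term, with the basis set kept, do to the climb? In the calculation, set against B3LYP-D3(BJ)/def2-SVP, B3LYP/def2-SVP//B3LYP-D3(BJ)/def2-SVP raises the barrier, counted from the minimum at the reactant end of the path, by 1.1 kcal/mol, both in electronic energy in the gas phase.

What happens on going to the next level, which has another name and another basis set? Here, set against B3LYP-D3(BJ)/def2-SVP, M06-2X/def2-TZVP//B3LYP-D3(BJ)/def2-SVP raises the barrier, counted from the minimum at the reactant end of the path, by 3.8 kcal/mol, both in electronic energy in the gas phase.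

And the last of the levels? For this one, set against B3LYP-D3(BJ)/def2-SVP, ωB97M-V/def2-TZVP//B3LYP-D3(BJ)/def2-SVP moves the barrier, counted from the minimum at the reactant end of the path, by 0.3 kcal/mol, which counts as about the same, both in electronic energy in the gas phase.

With the shifts told, what are the barriers themselves, in the same order of levels? For this methoxy shift, keeping the structures of the saddle point and of the minima on both sides as B3LYP-D3(BJ)/def2-SVP gave them, the barrier in electronic energy above the minimum at the reactant end of the path in the gas phase is 42.0 kcal/mol at B3LYP-D3(BJ)/def2-SVP, 43.0 kcal/mol at B3LYP/def2-SVP, 45.8 kcal/mol at M06-2X/def2-TZVP and 42.3 kcal/mol at ωB97M-V/def2-TZVP.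

Where does the product minimum lie relative to the reactant minimum? The geometry's own level gives a reaction energy in electronic energy between the minima at the two ends of the path at B3LYP-D3(BJ)/def2-SVP in the gas phase that comes to 20.6 kcal/mol. Next in the order comes a reaction energy in electronic energy between the minima at the two ends of the path at B3LYP/def2-SVP//B3LYP-D3(BJ)/def2-SVP in the gas phase that comes to 21.3 kcal/mol. The third level yields a reaction energy in electronic energy between the minima at the two ends of the path at M06-2X/def2-TZVP//B3LYP-D3(BJ)/def2-SVP in the gas phase that comes to 18.0 kcal/mol. The fourth level returns a reaction energy in electronic energy between the minima at the two ends of the path at ωB97M-V/def2-TZVP//B3LYP-D3(BJ)/def2-SVP in the gas phase that comes to 17.8 kcal/mol.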